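Which bonds change in `O=[C:2]=[CH:8]Br.O=[C:9]=[CH:1]C(F)(F)F>>O=[C:2]1[C@@H:8](Br)[C:9](=O)[C@H:1]1C(F)(F)F`, and what does the calculation say about its barrier?

Two bonds have to be made, C8-C9 and C2-C1, and none breaks outright: C8-C2 and C1-C9 each drop to a single bond. The step drawn here, read from left to right, is a [2+2] cycloaddition of two ketenes to a cyclobutane-1,3-dione.

Take the partners one at a time. The ketene `O=[C:2]=[CH:8]Br` has C2 as its carbonyl carbon, double-bonded to oxygen and to C8, and C8 carries one bromine atom and one hydrogen. The ketene `O=[C:9]=[CH:1]C(F)(F)F` has C9 as its carbonyl carbon, double-bonded to oxygen and to C1, and C1 carries the trifluoromethyl group and one hydrogen. The bromine-bearing carbon C8 joins the carbonyl carbon C9, and the carbonyl carbon C2 joins C1, the carbon with the trifluoromethyl group. In the product `O=[C:9]1[C@H:8](Br)[C:2](=O)[C@@H:1]1C(F)(F)F` these bonds close a four-membered carbon ring with the ketone carbons C2 and C9 opposite each other; C8 and C1, also opposite each other, are each a drawn stereocentre bonded to both ketone carbons.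

Barriers from the separated molecules, in electronic energy, in the gas phase, on geometries optimised at B3LYP-D3(BJ)/def2-SVP. +1.8 kcal/mol: by so much this step's barrier moves from B3LYP-D3(BJ)/def2-SVP, 12.8 kcal/mol, to B3LYP-D3(BJ)/def2-TZVP, 14.6 kcal/mol. For that change the class's median is +3.1 kcal/mol over 51 steps computed alike; eight of ten lie between +2.2 kcal/mol and +4.0 kcal/mol; this step lies under the lower end of that span. For a next step computed alike expect the barrier at B3LYP-D3(BJ)/def2-TZVP within 0.9 kcal/mol of its barrier at B3LYP-D3(BJ)/def2-SVP plus the class's median: in eight of ten cases or more a counted step stayed within the allowance. With nothing added this step's barriers at B3LYP-D3(BJ)/def2-SVP and at B3LYP-D3(BJ)/def2-TZVP lie 1.8 kcal/mol apart; the sum comes to 15.9 kcal/mol with the median, 1.3 kcal/mol away: outside the allowance. This step does not belong to the 51 steps counted.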